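Both members share one skeleton, and the amino member shows it as `C[CH:8]([N:9]=[O:1])[C:4](N)=O>>C/[CH:8]=[N+:9](\[O-:1])[C:4](N)=O`. C8 carries a methyl group, a hydrogen, the nitroso nitrogen N9 and the carbonyl carbon C4. N9 is doubly bonded to O1. In the product C4 sits on N9. C8-C4 breaks and C4-N9 forms, and the reacting atoms C4, C8 and N9 make a ring of three atoms at the transition state.

What is changed? Only the second group on C4, the atom that changes its partner. In the amino member `CC(N=O)C(N)=O` that group is an amino group. In the vinyl member `C=CC(=O)C(C)N=O` it is a vinyl group. The change sits directly on a reacting atom.

What would one expect from the structures alone? The forecaster pictured the lone pair of the nitroso nitrogen reaching for the carbonyl carbon, and it reasoned that a more electrophilic carbonyl carbon should be bridged more easily. The forecaster reasoned that the amino group would donate strongly into the carbonyl group and would leave that carbon a poor acceptor. It thought that some amide stabilisation would be given up as the carbon pyramidalises. The vinyl group was thought to donate only weakly, so the forecaster expected the vinyl member to have the lower barrier by a clear gap.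

A word on the energies: unless something else is named, an energy here is an electronic energy at ωB97M-V/def2-TZVP on geometries from B3LYP-D3(BJ)/def2-SVP in the gas phase, and a barrier is counted from the minimum at the reactant end of the path. On the order of the two members, the blind forecast that the vinyl member would have the lower barrier holds: the barrier in electronic energy above the minimum at the reactant end of the path at ωB97M-V/def2-TZVP//B3LYP-D3(BJ)/def2-SVP in the gas phase for the amino member, 35.3 kcal/mol, is higher than that for the vinyl member, 34.1 kcal/mol. As to the size of the difference, the blind forecast of 4.0 kcal/mol for the gap by which the vinyl member would lie below the other, both barriers taken in electronic energy above the minimum at the reactant end of the path at ωB97M-V/def2-TZVP//B3LYP-D3(BJ)/def2-SVP in the gas phase, came out 2.8 kcal/mol too large.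

How does the change read from one member to the other? In the calculation, the barrier in electronic energy above the minimum at the reactant end of the path at ωB97M-V/def2-TZVP//B3LYP-D3(BJ)/def2-SVP in the gas phase of the amino member lies 1.2 kcal/mol above that of the vinyl member.

Where does each step end? Computed between the end points, the reaction energy in electronic energy between the minima at the two ends of the path at ωB97M-V/def2-TZVP//B3LYP-D3(BJ)/def2-SVP in the gas phase for the amino member, -12.8 kcal/mol, is lower than that for the vinyl member, -7.7 kcal/mol.

Where on the path does the saddle point lie? For what comes next, the bond orders are of Wiberg's kind, in the IAO basis, at B3LYP-D3(BJ)/def2-SVP. By that measure, the transition state is central in both members.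

The varied group stands on C4, and the bond that C4 gives up is the one to ask about now. The optimised structures show that C8-C4 at the transition state of the vinyl member, 2.00 Å, is shorter than that bond at the transition state of the amino member, 2.07 Å.

How do the two bonds of the amino member stand to one another? There, at the transition state of the amino member, C4-N9 is less advanced than C8-C4.

How evenly do the bonds change? The calculation finds that the synchronicity at the transition state of the vinyl member, 0.80, is larger than that at the transition state of the amino member, 0.72.

What do the two saddle points share? Set side by side, the two members are about the same in the C4-N9 distance and the mean share of their change in bond order that the two forming and breaking bonds have made, all at the transition state.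

And the length of the breaking bond beside the barrier?

In this pair the lower barrier in electronic energy above the minimum at the reactant end of the path at ωB97M-V/def2-TZVP//B3LYP-D3(BJ)/def2-SVP in the gas phase goes with the shorter C8-C4 distance at the transition state.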